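`CC(=O)[C:4]1=[CH:1][C@H:9](c2ccccc2)[S:7](=O)(=O)[CH2:3]1>>CC(=O)[C:4](/[CH:1]=[CH:9]/c1ccccc1)=[CH2:3].O=[S:7]=O`

`O=C[C:4]1=[CH:1][C@@H:9](c2ccccc2)[S:7](=O)(=O)[CH2:3]1>>O=C[C:4](/[CH:1]=[CH:9]/c1ccccc1)=[CH2:3].O=[S:7]=O`

As drawn, from left to right, either reaction is a cheletropic loss of sulfur dioxide from a 3-sulfolene to a diene.

One change to keep in mind: the acetyl member carries an acetyl group on C4, and the formyl member carries a formyl group on that same atom. In both, the carbonyl carbon of the group is bonded straight to C4; its other substituent is a methyl in the acetyl member and a hydrogen in the formyl member.

Each reactant is a five-membered ring of four carbons and one sulfur, a cyclic sulfone with two oxygens on the sulfur. Going round the ring: S7, then C3, a methylene, then C4, then C1, which bears one hydrogen, then C9, which bears a hydrogen and a phenyl group, and back to S7. The ring double bond is C1-C4.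

In both reactions two bonds break, C9-S7 and C3-S7, and no new connection between atoms forms. C1-C4 drops to a single bond, while C9-C1 and C4-C3 each rise to a double bond.

The varied group sits on C4. No bond to C4 breaks, and C4 is the direct neighbour of C3, one end of a breaking bond.

The organic product is an open-chain diene: C3 is a methylene end, C4 carries the acetyl or formyl group, and C9 carries the phenyl group, with the C9-C1 double bond drawn trans. S7 leaves with its two oxygens as sulfur dioxide.

For either member a barrier is the height above the reactant at its lowest located minimum; which barrier is the lower is said only for gaps over 1.0 kcal/mol; each structure is the one optimised at B3LYP-D3(BJ)/def2-SVP, whatever the level of its energy; every barrier below is an electronic energy in the gas phase.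

The barriers at B3LYP/def2-SVP are 13.0 kcal/mol for the acetyl member and 14.2 kcal/mol for the formyl member: the acetyl member has the lower barrier, by 1.2 kcal/mol.

At B3LYP-D3(BJ)/def2-SVP, the acetyl member has a barrier of 14.1 kcal/mol and the formyl member one of 15.7 kcal/mol: the two lie 1.6 kcal/mol apart, and the acetyl member has the lower barrier.

Between B3LYP/def2-SVP and B3LYP-D3(BJ)/def2-SVP the two barriers move by +1.1 kcal/mol (the acetyl member) and +1.5 kcal/mol (the formyl member); the formyl member's barrier less the acetyl member's makes a gap of +1.2 kcal/mol before the change and of +1.6 kcal/mol after, a move of 0.4 kcal/mol.

For the 397 pairs counted in this class, which 293 reactions make up, a barrier's move has a median size of 0.7 kcal/mol, a gap's move one of 0.5 kcal/mol, and eight of ten gaps move by no more than 1.1 kcal/mol; among the 246 pairs with a called gap at B3LYP/def2-SVP the order is the same at B3LYP-D3(BJ)/def2-SVP for 192, the other way round for none and too close to call for 54; this pair is among those counted.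

As for a further pair of this class, the estimate of the gap at B3LYP-D3(BJ)/def2-SVP is the gap at B3LYP/def2-SVP, to within 1.1 kcal/mol in eight cases of ten; the barriers themselves move somewhat further: 0.7 kcal/mol in the median against 0.5 kcal/mol, less than twice as far; none of these numbers says how accurate either level is.

This pair's own move of the gap, 0.4 kcal/mol, lies within the 1.1 kcal/mol that covers eight cases of ten; the pair's order holds: the acetyl member has the lower barrier at B3LYP/def2-SVP and at B3LYP-D3(BJ)/def2-SVP.

How often such an estimate holds was counted on some computed cases of the class; for further cases it may hold less often.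

Outside that comparison, on the same geometries, the more reliable ωB97M-V/def2-TZVP gives barriers of 28.0 kcal/mol for the acetyl member and 29.9 kcal/mol for the formyl member.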